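The forecaster could see the two drawn structures, the list of bonds that change, and the level and medium of the calculation that was to follow. It could see no energy, no geometry of the saddle point and no bond order. The reactant `NC1(N)N[CH2:1][C:4]1(N)[OH:8]` is a four-membered ring made of three carbon atoms and one nitrogen atom. C4 carries an amino group and the hydroxyl group whose oxygen is O8 and whose hydrogen is H8. C1 is a methylene carbon, joined to C4 on one side and to the ring nitrogen on the other. The remaining ring carbon bears two amino groups. The product `NC(N)(N[CH3:1])[C:4](N)=[O:8]` is an open chain. On the way to it C1-C4 breaks, O8-H8 breaks and C1-H8 forms, so the methylene group becomes a methyl group on nitrogen. C4-O8 rises to a double bond, and C4 ends as the carbon of an amide group. The reacting atoms C1, C4, O8 and H8 make up a ring of four atoms at the transition state.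

The forecaster reasoned that a hydrogen shift of this kind, tied to the scission of a carbon-carbon bond, should be costly in an ordinary open framework. It expected this case to be easier for several reasons. The opening of the small ring should already help at the transition state, and the hydrogen would have only a short way to travel across the ring. The forecaster argued that the emerging carbonyl group would be supported by the lone pair of the amino nitrogen on C4. It thought that the ring nitrogen next to C1 could help to carry the negative character building up on that carbon. The barrier was therefore expected to come out below that of the ordinary case, though still a real obstacle. For the geometry, the forecaster pictured C1-C4 as clearly stretched and expected H8 to stand roughly midway between O8 and C1. The forecaster judged that the position of the transition state along the path would be central.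

The geometry of the optimised saddle point comes first, and the ring bond is the place to start. That bond begins with a C1-C4 distance of 1.55 Å at the reactant end of the path, and the calculation finds a C1-C4 distance of 2.48 Å at the transition state. On this separation, the forecast of 2.05 Å for C1-C4 was 0.43 Å too short. The hydrogen is next. The hydroxyl bond starts from an O8-H8 distance of 0.99 Å at the reactant end of the path and shows an O8-H8 distance of 1.02 Å at the transition state. The contact between H8 and the methylene carbon has a C1-H8 distance of 1.88 Å, against a C1-H8 distance of 1.10 Å at the product end of the path. The blind forecast of 1.45 Å for C1-H8 at the transition state was 0.43 Å too short.

How high the saddle point lies is the next question. Throughout, energies are given in electronic energy at ωB97M-V/def2-TZVP//B3LYP-D3(BJ)/def2-SVP in the gas phase, unless something else is named, and a barrier is counted from the minimum at the reactant end of the path. The computed path has a barrier in electronic energy above the minimum at the reactant end of the path at ωB97M-V/def2-TZVP//B3LYP-D3(BJ)/def2-SVP in the gas phase that comes to 57.6 kcal/mol. The blind forecast of 35.0 kcal/mol for the barrier in electronic energy above the minimum at the reactant end of the path at ωB97M-V/def2-TZVP//B3LYP-D3(BJ)/def2-SVP in the gas phase was 22.6 kcal/mol too low. The open-chain amide is reached with a reaction energy of -19.2 kcal/mol in electronic energy between the minima at the two ends of the path at ωB97M-V/def2-TZVP//B3LYP-D3(BJ)/def2-SVP in the gas phase.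

What remains is how far each bond has come when the top is reached. For this purpose the bond orders are of Wiberg's kind, in the IAO basis and the charges are IAO charges, at B3LYP-D3(BJ)/def2-SVP. For the ring bond, C1-C4 stands at 77% of its change in bond order at the transition state. For the two bonds to hydrogen, C1-H8 stands at 16% of its change in bond order, and O8-H8 stands at 15% of its change in bond order. Over the whole set, the three forming and breaking bonds have made 36% of their change in bond order on average. The charge on the methylene carbon can be followed as well: the analysis has C1 with a charge of -0.16 e at the reactant end of the path and C1 with a charge of -0.57 e at the transition state. As to the sequence, along the path C1-C4 changes before C1-H8, and along the path O8-H8 and C1-H8 change together. Regarding the place of the saddle point on the path, the blind forecast that the transition state would be central does not hold: this is an early transition state.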